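What does swapping the fluorine on the diene for a bromine do to the barrier of this cycloaddition?

Let us start with what the drawings show. The fluoro member joins the diene `[CH2:4]=[CH:3][C:9](=[CH2:1])F` to the quinone `O=C1[CH:6]=[CH:7]C(=O)C(Cl)=C1`, and the bromo member uses the diene `[CH2:4]=[CH:3][C:9](=[CH2:1])Br` with the same quinone. The two new bonds are C4-C7 and C1-C6. At the same time, C3-C9 rises to a double bond, while C4-C3, C9-C1 and C7-C6 each drop to a single bond. The reacting atoms form a ring of six atoms at the transition state, and both members are exo. The one change is the halogen on C9. That carbon gains no new bond, but it stands next to C1, which does. The chlorine on the quinone is common to both members, and it sits on the ring's other carbon-carbon double bond, on neither C6 nor C7.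

Now think as someone who has only the structures. The forecaster reasoned that fluorine would pull strongly through the sigma framework and weaken the diene's match with the electron-poor quinone. Bromine was thought to withdraw less and to bring larger lone pairs that should suit the diene. The forecaster concluded that the bromo diene would be the better partner and would have the lower barrier. The forecaster judged that the halogen's distance from the forming bonds would limit the effect, and it guessed a figure for the gap.

Here we need energies: energies are given in electronic energy at ωB97M-V/def2-TZVP//B3LYP-D3(BJ)/def2-SVP in the gas phase, unless something else is named, and a barrier is counted from the separated molecules. On the direction, the blind forecast that the bromo member would have the lower barrier holds: the barrier in electronic energy above the separated molecules at ωB97M-V/def2-TZVP//B3LYP-D3(BJ)/def2-SVP in the gas phase for the bromo member, 15.8 kcal/mol, is lower than that for the fluoro member, 17.1 kcal/mol. The blind forecast of 1.5 kcal/mol for the gap by which the bromo member would lie below the other, both barriers taken in electronic energy above the separated molecules at ωB97M-V/def2-TZVP//B3LYP-D3(BJ)/def2-SVP in the gas phase, came out 0.2 kcal/mol too large, which counts as a hit.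

Set side by side, the barrier in electronic energy above the separated molecules at ωB97M-V/def2-TZVP//B3LYP-D3(BJ)/def2-SVP in the gas phase of the bromo member lies 1.3 kcal/mol below that of the fluoro member. A second pair of barriers belongs here too: the barrier in electronic energy above the separated molecules at B3LYP-D3(BJ)/def2-SVP in the gas phase for the bromo member, 9.1 kcal/mol, is lower than that for the fluoro member, 10.7 kcal/mol.

Next, let us look inside the two transition states. For these, by bond order is meant the Wiberg bond order in the IAO basis, by charge the IAO charge, at B3LYP-D3(BJ)/def2-SVP. The transition state is early in both members. Taking the two new bonds and the carbons they join, the two members are about the same in the share of its change in bond order that C4-C7 has made, the share of its change in bond order that C1-C6 has made, the charge on C4, the charge on C7 and the charge on C6, all at the transition state.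

Now look at where the step ends. The reaction energy in electronic energy between the separate, relaxed molecules of the two sides at ωB97M-V/def2-TZVP//B3LYP-D3(BJ)/def2-SVP in the gas phase for the fluoro member, -45.0 kcal/mol, and that for the bromo member, -46.0 kcal/mol, are about the same.

That leaves C1, the diene end joined directly to C9, which carries the halogen. At this atom, the charge on C1 at the transition state of the fluoro member, -0.29 e, is more negative than that at the transition state of the bromo member, -0.24 e.

How does the charge on C1 go along with the barrier in this pair?

In this pair the lower barrier in electronic energy above the separated molecules at ωB97M-V/def2-TZVP//B3LYP-D3(BJ)/def2-SVP in the gas phase goes with the less negative charge on C1 at the transition state.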